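The reactant end of the path holds two molecules, with every bond still as drawn. The reaction is `C[N-:3][N+:1]#[C:5]C(F)(F)F.CCC/[CH:8]=[CH:9]/C>>CCC[C@H:8]1[C:5](C(F)(F)F)=[N:1][N:3](C)[C@@H:9]1C`.

The step drawn here, read from left to right, is a 1,3-dipolar cycloaddition of a nitrile imine to an alkene.

The first partner is `C[N-:3][N+:1]#[C:5]C(F)(F)F`. It is a chain of three atoms: N3 carries a methyl group and the formal negative charge, N1 in the middle carries the formal positive charge, and C5 bears the trifluoromethyl group. N3 and N1 are joined by a single bond as drawn, N1 and C5 by a triple bond. The second partner is `CCC/[CH:8]=[CH:9]/C`, in which the double bond C8-C9 has a propyl group on C8 and a methyl group on C9.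

The product is drawn as `CCC[C@H:8]1[C:5](C(F)(F)F)=[N:1][N:3](C)[C@@H:9]1C`. Its ring has five atoms: C5, N1, N3, C9 and C8. Two bonds form, C5-C8 and N3-C9. C8-C9 drops to a single bond, and C5-N1 is drawn as a double bond in the ring. Neither N3 nor N1 carries a formal charge in the product, and each substituent stays on the atom that bore it in the partners.

The atoms to watch are the two pairs that must join, C5 with C8 and N3 with C9. Energies are given in electronic energy at B3LYP-D3(BJ)/def2-SVP in the gas phase and a barrier is counted from the complex of the two partners, unless something else is named. The charges are IAO charges and the bond orders are of Wiberg's kind, in the IAO basis. Look at these two pairs in the opening stretch of the path. 2% into the stretch of the path in which the bonds change, the electronic energy at B3LYP-D3(BJ)/def2-SVP in the gas phase stands at 5.7 kcal/mol above the complex of the two partners; C5-C8 is 2.60 Å long (bond order 0.07), N3-C9 is 2.83 Å long (0.04).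

Where does the transition state lie? The transition state comes at 25% of the stretch of the path in which the bonds change.

How high does it stand? The calculation finds a barrier of 8.3 kcal/mol in electronic energy above the complex of the two partners at B3LYP-D3(BJ)/def2-SVP in the gas phase. Beside it stands a barrier of 11.0 kcal/mol in electronic energy above the complex of the two partners at ωB97M-V/def2-TZVP//B3LYP-D3(BJ)/def2-SVP in the gas phase.

How far have the new bonds changed at that saddle point? The two forming bonds have made 21% of their change in bond order at the transition state, on average: by that measure (under 40% early, over 60% late) it is early; where it lies on the way, in per cent of the stretch, is another measure.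

Do the two new bonds change together or one after the other? Along the path N3-C9 lags behind C5-C8. C5-C8 reaches half of its change at 38% of the stretch of the path in which the bonds change, and N3-C9 reaches half of its change at 57% of that stretch. The path has a single stage.

What lengths and bond orders do C5-C8 and N3-C9 reach towards the close of the stretch in which the bonds change? 99% into the stretch of the path in which the bonds change, the electronic energy at B3LYP-D3(BJ)/def2-SVP in the gas phase stands at 42.0 kcal/mol below the complex of the two partners; C5-C8 is 1.53 Å long (bond order 0.97), N3-C9 is 1.66 Å long (0.87). The path goes on beyond the point at 99% of that stretch: the energy there is still 22.4 kcal/mol above the minimum at the product end of the path. The step as a whole has a reaction energy that comes to -64.4 kcal/mol in electronic energy between the minima at the two ends of the path at B3LYP-D3(BJ)/def2-SVP in the gas phase.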